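What has to be made and broken in `C/[N:1]=[C:3](C)\[C:4](O)=[CH:7]\N>>C[N:1]1[C:3](C)=[C:4](O)[CH:7]1N`, and how high is the barrier of this step?

The one bond to make is C7-N1, which joins the two ends of a chain, and no bond has to break outright: the other three changes are changes of bond order. The steps of its class are taken from two public data sets and computed anew: those in which the same pattern of bonds between the same elements forms, breaks and changes in order.

Let us read the reactant atom by atom. It is a single open-chain molecule with five carbons, two nitrogens and one oxygen, and the chain that reacts runs N1, C3, C4, C7. Two double bonds are drawn in that chain, C3-N1 and C4-C7, and the single bond C4-C3 lies between them. N1 is an imine nitrogen and carries a methyl group. C3 is the imine carbon and carries a second methyl group. C4 carries a hydroxyl group. C7 carries an amino group and one hydrogen, so the C4-C7 double bond has an oxygen on one end and a nitrogen on the other.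

Nothing enters the step and nothing leaves it, so this is an isomerisation. The hydroxyl group and the amino group keep their hydrogens. As C7-N1 forms, C4-C7 drops to a single bond, C4-C3 rises to a double bond, and C3-N1 drops to a single bond.

The product is a four-membered ring of one nitrogen and three carbons. In it, N1 bears its methyl group and two single ring bonds, and C3 and C4 keep their methyl and hydroxyl groups across the new double bond. C7 is now a saturated ring carbon with its amino group and hydrogen.

Barriers from the minimum at the reactant end of the path, in electronic energy, in the gas phase, on geometries optimised at B3LYP-D3(BJ)/def2-SVP. -0.5 kcal/mol: by so much this step's barrier moves from B3LYP/def2-SVP, 43.2 kcal/mol, to B3LYP-D3(BJ)/def2-SVP, 42.7 kcal/mol. The 261 steps of its class computed alike show -0.1 kcal/mol in the median for that change, eight of ten between -0.7 kcal/mol and +0.4 kcal/mol: this step lies inside that span. The class's median move, -0.1 kcal/mol, is small: what counts on a next step of this class computed alike is the allowance: the barrier at B3LYP/def2-SVP with the median added came within 0.6 kcal/mol of the barrier at B3LYP-D3(BJ)/def2-SVP in eight of ten or more of these steps. For this step the sum is 43.1 kcal/mol and the barrier at B3LYP-D3(BJ)/def2-SVP 42.7 kcal/mol: 0.4 kcal/mol apart, within the allowance; taken as it is, the barrier at B3LYP/def2-SVP misses that at B3LYP-D3(BJ)/def2-SVP by 0.5 kcal/mol; this step is one of the 261 steps counted.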